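In `CC(C)[N:5]=[N+:8]=[N-:1].CC(=O)[C:7](C)=[CH2:2]>>CC(=O)[C@@:7]1(C)[N:1]=[N:8][N:5](C(C)C)[CH2:2]1` the isopropyl group sits on N5, one end of the azide chain N5, N8, N1, and the other end, N1, carries no group. On the alkene, C7 bears a methyl group and an acetyl group, whereas C2 is a plain methylene end with two hydrogens.

Which bonds change? The product joins N5 to C2 and N1 to C7, so two bonds form, N5-C2 and N1-C7, and a five-membered ring closes through N1, N8, N5, C2 and C7. C2-C7 drops to a single bond, and so does N5-N8. In the product C7 is bonded to the methyl group, the acetyl group, C2 and N1.

The step drawn here, read from left to right, is a 1,3-dipolar cycloaddition of an azide to an alkene.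

Where does the saddle point of this step come from? It was optimised at B3LYP-D3(BJ)/def2-SVP in the gas phase, and so were the minima on both sides. At the saddle point the reacting atoms form a ring of five atoms. The carbonyl group on C7 is s-cis there, with its oxygen on the same side of its bond to C7 as the double bond C2-C7. Each of the other levels is a single point on these geometries.

How high is the barrier at the geometry's own level? Unless something else is named, an energy here is an electronic energy at B3LYP-D3(BJ)/def2-SVP in the gas phase and a barrier is counted from the separated molecules. For this step the calculation finds a 9.1 kcal/mol barrier at B3LYP-D3(BJ)/def2-SVP in the gas phase, in electronic energy, above the separated molecules.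

What do the other levels give for this saddle point? A single point that leaves out the dispersion term gives a 17.5 kcal/mol barrier at B3LYP/def2-SVP//B3LYP-D3(BJ)/def2-SVP in the gas phase, in electronic energy, above the separated molecules. The next single point, on a second functional, gives a 14.7 kcal/mol barrier at ωB97X-D/6-311+G(d,p)//B3LYP-D3(BJ)/def2-SVP in the gas phase, in electronic energy, above the separated molecules. With that functional kept and the basis set changed, the calculation has a 17.8 kcal/mol barrier at ωB97X-D/def2-TZVP//B3LYP-D3(BJ)/def2-SVP in the gas phase, in electronic energy, above the separated molecules.

What energy separates the product from the two starting molecules? The geometry's own level has a reaction energy of -26.9 kcal/mol at B3LYP-D3(BJ)/def2-SVP in the gas phase, in electronic energy, between the separate, relaxed molecules of the two sides. The single point that leaves out the dispersion term has a reaction energy of -19.4 kcal/mol at B3LYP/def2-SVP//B3LYP-D3(BJ)/def2-SVP in the gas phase, in electronic energy, between the separate, relaxed molecules of the two sides. The two remaining single points have a reaction energy of -30.7 kcal/mol at ωB97X-D/6-311+G(d,p)//B3LYP-D3(BJ)/def2-SVP in the gas phase, in electronic energy, between the separate, relaxed molecules of the two sides and a reaction energy of -27.1 kcal/mol at ωB97X-D/def2-TZVP//B3LYP-D3(BJ)/def2-SVP in the gas phase, in electronic energy, between the separate, relaxed molecules of the two sides.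

How far does each barrier stand from the one at the geometry's own level? Take the dispersion term, in the same order of levels as before. At B3LYP-D3(BJ)/def2-SVP, in electronic energy, the D3(BJ) dispersion term lowers the barrier, counted from the separated molecules, by 8.4 kcal/mol. For the next level, going from B3LYP-D3(BJ)/def2-SVP to ωB97X-D/6-311+G(d,p)//B3LYP-D3(BJ)/def2-SVP, in electronic energy in the gas phase, raises the barrier, counted from the separated molecules, by 5.6 kcal/mol. And for the remaining level, going from B3LYP-D3(BJ)/def2-SVP to ωB97X-D/def2-TZVP//B3LYP-D3(BJ)/def2-SVP, in electronic energy in the gas phase, raises the barrier, counted from the separated molecules, by 8.7 kcal/mol.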